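`C=[C:1]=[CH:8][C:3](O)=[O:5]`

The bonds to be made and broken here lie among C1, C3, C8 and O5: `C=[C:1]=[CH:8][C:3](O)=[O:5]>>C=[C:1]1[O:5][C:3](O)=[CH:8]1`. The steps of one class all share one pattern of changing bonds between the same elements; in this step a carbon-oxygen bond forms, a carbon-carbon single bond becomes a double bond, a carbon-carbon double bond becomes a single bond and a carbon-oxygen double bond becomes a single bond; the members are steps that start from one molecule, taken from a public data set and computed anew. The class takes in which changing bonds share an atom and leaves out all else in a structure; in size the members go up to 9 non-hydrogen atoms.

What do you have on the left? A carboxylic acid built on an allene, neutral as drawn. Its chain runs from a methylene end through C1, the central allene carbon, to C8, which carries one hydrogen and the carboxyl carbon C3. And what sits on C3? The carbonyl oxygen O5 and a hydroxyl group. Now trace the path from C1 to O5: C1 is joined to C8, C8 to C3, C3 to O5, a chain of four atoms whose two ends have to meet. Which bond closes it? C1-O5 forms, between the carbonyl oxygen and the central allene carbon. C8-C1 drops to a single bond, C3-C8 rises to a double bond, and C3-O5 drops to a single bond. What is new on the right? A four-membered ring of C1, O5, C3 and C8, with O5 as its one oxygen, bonded to two carbons. C1 now bears the methylene end as a double bond outside the ring, and C3 bears the hydroxyl group and its double bond to C8.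

Electronic energies in the gas phase, barriers from the minimum at the reactant end of the path; both levels on geometries from B3LYP-D3(BJ)/def2-SVP. From B3LYP/def2-SVP to B3LYP-D3(BJ)/def2-SVP this step's barrier goes from 46.2 kcal/mol to 46.0 kcal/mol: by -0.2 kcal/mol. Over 123 steps of the class, computed alike, that change has a median of +0.3 kcal/mol; its middle eight tenths run from -0.2 kcal/mol to +0.7 kcal/mol: this step lies at the lower edge of that span. A small median move, +0.3 kcal/mol: the allowance is what to mind; for a next step computed alike expect the barrier at B3LYP-D3(BJ)/def2-SVP within 0.5 kcal/mol of its barrier at B3LYP/def2-SVP plus the class's median: the sum lay that near in eight of ten or more of the steps counted. With nothing added this step's barriers at B3LYP/def2-SVP and at B3LYP-D3(BJ)/def2-SVP lie 0.2 kcal/mol apart; adding the median gives 46.5 kcal/mol and leaves 0.5 kcal/mol: within the allowance; for this one step adding the median widens the miss. This step is itself among the 123 steps counted.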